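What can be taken as certain before any calculation? Only the drawing, so start there, with the groups on the reacting atoms: `CC(C)C/[C:1](C)=[S+:3]/[O-:4].N#C[C:9]#[C:2]C#N>>CC(C)C[C@:1]1(C)[S:3][O:4][C:2](C#N)=[C:9]1C#N`. On the left, C1 carries a methyl group and an isobutyl group, whose methylene stands next to C1 and carries the branch point. C1 is drawn double-bonded to S3, and S3 also holds O4, with a formal positive charge on S3 and a formal negative charge on O4. That makes a chain of three atoms, C1, S3 and O4, with the methyl and isobutyl groups at its carbon end and a bare oxygen at the other. In the second molecule, C9 and C2 are joined by a triple bond, and each carries one cyano group. Both carbons of the alkyne bear the same group, so on the left C2 and C9 differ by label alone.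

Now compare the right side. Two new bonds form, C1-C9 and O4-C2, and the ring runs C1, S3, O4, C2, C9 and back to C1. C1-S3, drawn double on the left, drops to a single bond. C9-C2 is drawn triple on the left and double on the right. S3-O4 is drawn single on both sides. The molecule on the right carries no formal charges. C1 now holds four different partners and is drawn with a set configuration, and each cyano group stays on its own carbon. The step drawn here, read from left to right, is a 1,3-dipolar cycloaddition of a sulfine (a thiocarbonyl oxide) to an alkyne.

The drawing leaves the rest open, and a sceptic has to ask for it. Where along the path does the transition state lie? How high is it? Do the two new bonds change together or one after the other?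

Any answer needs its terms stated: the level is B3LYP-D3(BJ)/def2-SVP in the gas phase and the energies are given in electronic energy, unless something else is named; a barrier is counted from the complex of the two partners. By bond order is meant the Wiberg bond order in the IAO basis, by charge the IAO charge.

Where, then, does the transition state lie? The transition state comes at 39% of the stretch of the path in which the bonds change. Judged by how far the bond changes have come, the transition state is early. To see it in the molecule, look at the two gaps that are to become the new bonds, C1 to C9 and O4 to C2. 39% into the stretch of the path in which the bonds change, the electronic energy at B3LYP-D3(BJ)/def2-SVP in the gas phase stands at 15.5 kcal/mol above the complex of the two partners; C1-C9 is 2.48 Å long (bond order 0.22), O4-C2 is 1.87 Å long (0.44).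

How high is that pass? The calculation gives a 15.5 kcal/mol barrier in electronic energy above the complex of the two partners at B3LYP-D3(BJ)/def2-SVP in the gas phase. A sceptic wants the height twice. Right beside it comes a 20.7 kcal/mol barrier in electronic energy above the complex of the two partners at ωB97M-V/def2-TZVP//B3LYP-D3(BJ)/def2-SVP in the gas phase.

That leaves the question of the two new bonds: do they change together or one after the other? Along the path the bonds change in one stage. Each bond also has its own mark on that stretch: C1-C9 is half changed at 60% of the stretch of the path in which the bonds change, and O4-C2 is half changed at 45% of that stretch.

The same two gaps deserve a second look at a point past the transition state, where the energy has to be read against the complex of the two partners again. 76% into the stretch of the path in which the bonds change, the electronic energy at B3LYP-D3(BJ)/def2-SVP in the gas phase stands at 9.6 kcal/mol below the complex of the two partners; C1-C9 is 2.00 Å long (bond order 0.71), O4-C2 is 1.40 Å long (1.00). At 76% of that stretch the path is not yet at its end: the energy there lies 38.4 kcal/mol above the minimum at the product end of the path. The step has a reaction energy in electronic energy between the minima at the two ends of the path at B3LYP-D3(BJ)/def2-SVP in the gas phase that comes to -48.0 kcal/mol. A basis as small as def2-SVP describes oxidised sulfur poorly. B3LYP-D3(BJ)/def2-SVP puts this step's reaction energy too low: on the same geometries ωB97M-V/def2-TZVP gives -45.5 kcal/mol.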